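`COC(=O)[CH:9]=[N+:3]=[N-:7].FC(F)(F)[C:8]#[N:6]`

Five atoms make up the ring in which the bonds change: C9, N3, N7, N6 and C8. What exactly has to happen among them? The drawing has to be read before anything can be claimed: `COC(=O)[CH:9]=[N+:3]=[N-:7].FC(F)(F)[C:8]#[N:6]>>COC(=O)[C@@H:9]1[N:3]=[N:7][N:6]=[C:8]1C(F)(F)F`. The step drawn here, read from left to right, is a 1,3-dipolar cycloaddition of a diazo compound to a nitrile. Partner A is `COC(=O)[CH:9]=[N+:3]=[N-:7]`, which bears N3, N7 and C9, and partner B is `[N:6]#[C:8]C(F)(F)F`, which bears N6 and C8.

Reading the two sides, two bonds have to form, C9-C8 and N7-N6, and they close the ring. No bond is drawn as breaking outright. C9-N3 drops to a single bond, and C8-N6 drops to a double bond. The ester group sits on C9, which also carries one hydrogen, and the trifluoromethyl group sits on C8. The drawing leaves several things open. Which of the two new bonds has come further when the system crosses the saddle point? Does charge pass between the two molecules, and in which direction? What does the crossing cost? None of this can be read off the lines.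

Start with distances, the one thing a structure states directly. The optimised saddle point has lengths of 1.96 Å for C9-C8 and 2.30 Å for N7-N6 at the transition state. For comparison, the path ends with C9-C8 at 1.50 Å at the product end of the path and N7-N6 at 1.47 Å. Distances still leave open how far each bond has come, and that asks for a common scale. The bond orders are of Wiberg's kind, in the IAO basis and the charges are IAO charges, at B3LYP-D3(BJ)/def2-SVP. On that scale, C9-C8 stands at 46% of its change in bond order at the transition state, and N7-N6 stands at 27% of its change in bond order. At the transition state, C9-C8 is further along than N7-N6. How even is the pair, then? The calculation gives a synchronicity of 0.73 at the transition state. Where between the two ends does the saddle point lie? The two forming bonds have made 37% of their change in bond order on average at the transition state, and the transition state is early. In how many stages do the bonds change? Along the path the bonds change in one stage.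

Now the direction of electron flow, which the drawing cannot settle. Partner A has given up 0.24 e of charge at the transition state, and partner B has taken up 0.24 e of charge at the transition state. Which pairing of frontier orbitals lies closer? The gap from the HOMO of partner A to the LUMO of partner B at B3LYP-D3(BJ)/def2-SVP, 5.9 eV, is smaller than the gap from the HOMO of partner B to the LUMO of partner A at B3LYP-D3(BJ)/def2-SVP, 8.7 eV.

Only now the height. What follows is electronic energy at PBE0-D3(BJ)/def2-SVP on geometries from B3LYP-D3(BJ)/def2-SVP in the gas phase wherever nothing else is named, with each barrier counted from the complex of the two partners. In the calculation the step has a 16.3 kcal/mol barrier in electronic energy above the complex of the two partners at PBE0-D3(BJ)/def2-SVP//B3LYP-D3(BJ)/def2-SVP in the gas phase. What does it cost to bend each molecule into its shape at the saddle point? The electronic distortion energy of partner B at B3LYP-D3(BJ)/def2-SVP in the gas phase, 13.5 kcal/mol, is smaller than that of partner A, 23.0 kcal/mol. And where does the step end, once the ring is closed? The path closes with a reaction energy of -11.5 kcal/mol in electronic energy between the minima at the two ends of the path at PBE0-D3(BJ)/def2-SVP//B3LYP-D3(BJ)/def2-SVP in the gas phase.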